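`CC1(C)[C@@H](Cl)[C@H:4]2[CH:5]=[CH:3][C@@H:7]1[C:8](=O)[O:9]2>>O=[C:8]=[O:9].CC1(C)[C@@H](Cl)[CH:4]=[CH:5][CH:3]=[CH:7]1`

`CC1(C)[C@@H](C=O)[C@H:4]2[CH:5]=[CH:3][C@@H:7]1[C:8](=O)[O:9]2>>O=[C:8]=[O:9].CC1(C)[C@@H](C=O)[CH:4]=[CH:5][CH:3]=[CH:7]1`

The two reactions drawn here belong to one class: read from left to right, each is a retro-Diels-Alder loss of carbon dioxide from the bicyclic adduct of a 2-pyrone and an alkene.

The single change between the two structures is one substituent: the chloro member carries a chlorine atom where the formyl member carries a formyl group. Each molecule is a bicyclic lactone, a six-membered carbocycle spanned by a two-atom ester bridge. The carbocycle contains a carbon with two methyl groups and, beside it, the carbon that bears the substituent. The ester bridge runs from C7 through the carbonyl carbon C8 and the oxygen O9 to C4. C5 and C3 form the alkene of the carbocycle, with C5 joined to C4 and C3 joined to C7. The dimethyl carbon is bonded to C7, and the substituted carbon is bonded to C4, so the substituent sits next to a reacting atom and on none itself. In both members, C7-C8 and C4-O9 break, and no new bond joins separate atoms. C3-C5 drops to a single bond, while C7-C3 and C5-C4 each rise to a double bond. O9-C8 rises to a double bond as well. The products are carbon dioxide, built from C8, O9 and the carbonyl oxygen, and a cyclohexadiene that retains the substituent and both methyl groups.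

Which barrier is the lower is said only for gaps over 1.0 kcal/mol; no structure is optimised anew for the other kind of energy: geometries and harmonic frequencies are those of B3LYP-D3(BJ)/def2-SVP; the level B3LYP-D3(BJ)/def2-SVP and the gas phase apply to every barrier here; for either member a barrier is the height above the reactant at its lowest located minimum; for the free energies every molecule counts as an ideal gas at 1 atm and 298.15 K. In electronic energy the barrier is 32.1 kcal/mol for the chloro member and 34.5 kcal/mol for the formyl member, a gap of 2.4 kcal/mol with the chloro member as the lower. The barriers in free energy are 29.1 kcal/mol for the chloro member and 31.1 kcal/mol for the formyl member: the two lie 2.0 kcal/mol apart, and the chloro member has the lower barrier. Going from electronic energy to free energy, the barrier of the chloro member moves by -3.0 kcal/mol, that of the formyl member by -3.4 kcal/mol; with its sign, as the formyl member's barrier less the chloro member's, the gap reads +2.4 kcal/mol and then +2.0 kcal/mol: a move of 0.4 kcal/mol. Across 115 counted pairs of 117 reactions in this class, a barrier's move has a median size of 3.1 kcal/mol, a gap's move one of 0.2 kcal/mol, and eight of ten gaps move by no more than 0.3 kcal/mol; where the gap is called in electronic energy, in 26 pairs, the order holds in free energy in 21, turns in none and is too close to call in 5; this pair is among those counted. Should a further pair of this class come up, the gap in electronic energy carries over to free energy as it is, within 0.3 kcal/mol in eight cases of ten; against a gap's 0.2 kcal/mol, a barrier's own median move is 3.1 kcal/mol: twice as much or more; none of these numbers says how accurate the harmonic treatment is. With 0.4 kcal/mol, the move of this pair's gap lies beyond the allowance of 0.3 kcal/mol; the pair's order holds: the chloro member has the lower barrier in electronic energy and in free energy.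

How often such an estimate holds was counted on some computed cases of the class; for further cases it may hold less often.

B3LYP-D3(BJ)/def2-SVP puts the electronic barriers too low: on the same geometries ωB97M-V/def2-TZVP gives 39.3 kcal/mol for the chloro member and 41.0 kcal/mol for the formyl member.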